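What the forecaster could see was the drawing of the step and the list of bonds that change; what it could not see was any computed number. Here is the step as it was drawn: `FC(F)(F)[C:3]1=[C:5](Br)[C@@H:1]2CC[C@H:6]1[C:7]2=[O:9]>>[O+:9]#[C-:7].FC(F)(F)[C:3]1=[CH:6]CC[CH:1]=[C:5]1Br`. The step drawn here, read from left to right, is a cheletropic loss of carbon monoxide from a cyclic ketone to a diene. The reactant is a six-membered carbon ring with a one-carbon carbonyl bridge across it. C7 carries O9 and is bonded to both C1 and C6, the two bridgehead carbons. C5 bears the bromine, C3 bears the trifluoromethyl group, and these two carbons share the ring double bond. The remaining two ring carbons are methylene groups. On the right of the arrow, C1-C7 and C6-C7 break and C7 departs with O9 as carbon monoxide, `[C-]#[O+]`. The ring that remains is the diene `FC(F)(F)[C:3]1=[CH:6]CC[CH:1]=[C:5]1Br`. In it C1-C5 and C3-C6 are double bonds, and C5-C3 drops to a single bond, while in the carbon monoxide C7-O9 rises to a triple bond.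

From the structures the forecaster reasoned that a conjugated ring plus a small stable gas molecule should give a strong driving force. It reasoned that a step with that much drive should have no late transition state. It concluded that the transition state should be central, with both bridge bonds stretched and neither one severed. The forecaster argued that the bromine on C5 could share lone-pair density with its neighbour C1. It concluded that C1-C7 should be the longer of the two bonds at the transition state and that C6-C7 should be the shorter. For the barrier the forecaster reasoned that the parent ketone should lose carbon monoxide under mild heating. It thought that the trifluoromethyl group should weaken the allylic help for the break and should push the estimate upward.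

The calculation locates a saddle point with a single imaginary frequency of 478i cm-1, and the path has a single stage. The bridge starts from a C1-C7 distance of 1.55 Å at the reactant end of the path and a C6-C7 distance of 1.55 Å. The calculation then has a C1-C7 distance of 2.13 Å at the transition state. The forecast of 2.20 Å for C1-C7 was 0.07 Å too long, which counts as a hit. For the other side of the bridge the optimised structure has a C6-C7 distance of 2.08 Å. The forecast of 2.02 Å for C6-C7 was 0.06 Å too short, which counts as a hit. C1-C7 at the transition state, 2.13 Å, is longer than C6-C7, 2.08 Å.

The lengths have a companion measure in the bonding itself: bond orders are Wiberg bond orders in the IAO basis and charges are IAO charges, at B3LYP-D3(BJ)/def2-SVP. The next question is how far each bridge bond has come. The structure carries a C1-C7 bond order of 0.38 at the transition state and a C6-C7 bond order of 0.40. C1-C7 has covered 59% of the way to its product bond order, and C6-C7 has covered 56% of the way to its product bond order. The two breaking bonds have made 57% of their change in bond order on average. C1-C7 and C6-C7 are about equally far along at the transition state, with a synchronicity of 0.98 at the transition state. Of the stretching of the two breaking bonds in the imaginary mode, C1-C7 makes up 46%. The blind forecast that the transition state would be central holds: the saddle point is central.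

Around the ring the bonds that are changing order show a C1-C5 bond order of 1.39 at the transition state, a C3-C6 bond order of 1.35 and a C5-C3 bond order of 1.35. The departing carbonyl has a C7-O9 bond order of 2.27. Its carbon, C7, carries 0.40 e on C7 at the reactant end of the path and then 0.21 e on C7 at the transition state.

That leaves the energy of the step. Barriers are counted from the minimum at the reactant end of the path; unless something else is named they are given in free energy (harmonic, 1 atm), in the gas phase, at ωB97X-D/def2-SVP//B3LYP-D3(BJ)/def2-SVP. The overall balance comes to a 6.1 kcal/mol reaction energy in free energy (harmonic, 1 atm) between the minima at the two ends of the path at ωB97X-D/def2-SVP//B3LYP-D3(BJ)/def2-SVP in the gas phase. The climb comes out as a 39.7 kcal/mol barrier in free energy (harmonic, 1 atm) above the minimum at the reactant end of the path at ωB97X-D/def2-SVP//B3LYP-D3(BJ)/def2-SVP in the gas phase. The blind forecast of 27.0 kcal/mol for the barrier in free energy (harmonic, 1 atm) above the minimum at the reactant end of the path at ωB97X-D/def2-SVP//B3LYP-D3(BJ)/def2-SVP in the gas phase was 12.7 kcal/mol too low. For steps of this kind the more reliable ωB97M-V/def2-TZVP puts the barrier about 6 kcal/mol lower than ωB97X-D/def2-SVP does. For steps of this kind ωB97M-V/def2-TZVP puts the reaction energy about 9 kcal/mol lower than ωB97X-D/def2-SVP does, which would make it about -3 kcal/mol in free energy for this step. In free energy the path therefore ends below its start, not above.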